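What can be read off the drawings alone? In `N/[C:8](O[CH:9]=[O:6])=[CH:1]\O` the alkene carbon C8 bears an amino group and the ester oxygen, and that oxygen leads on to the formyl carbon C9 with its carbonyl oxygen O6. The other alkene carbon, C1, bears a hydroxy group. In `C/[CH:1]=[C:8](\N)O[CH:9]=[O:6]` everything is the same except that C1 bears a methyl group. Two new bonds close the bicycle: C8-C9 forms and C1-O6 forms, the four reacting atoms making a ring of four. The varied group thus sits directly on an atom that gains a bond.

What would one say without any number? The forecaster reasoned that C9 would engage C8 while C1 would be left short of electrons before O6 arrived. It reasoned that an oxygen lone pair on C1 should support such a positive charge better than a methyl group could. The forecaster also thought that the hydroxy product should profit from two oxygens on C1, so the barrier should come down with it. It expected the hydroxy compound to react with the smaller climb.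

Before any energy can be weighed its convention has to be fixed: the level is ωB97M-V/def2-TZVP//B3LYP-D3(BJ)/def2-SVP in the gas phase and the energies are given in electronic energy, unless something else is named; a barrier is counted from the minimum at the reactant end of the path. How high are the two climbs? On the ranking, the blind forecast that the hydroxy member would have the lower barrier holds: the barrier in electronic energy above the minimum at the reactant end of the path at ωB97M-V/def2-TZVP//B3LYP-D3(BJ)/def2-SVP in the gas phase for the hydroxy member, 65.0 kcal/mol, is lower than that for the methyl member, 80.3 kcal/mol. The calculation gives the distance between them plainly: the barrier in electronic energy above the minimum at the reactant end of the path at ωB97M-V/def2-TZVP//B3LYP-D3(BJ)/def2-SVP in the gas phase of the hydroxy member lies 15.3 kcal/mol below that of the methyl member. On the size of that gap, the blind forecast of 3.0 kcal/mol for the gap by which the hydroxy member would lie below the other, both barriers taken in electronic energy above the minimum at the reactant end of the path at ωB97M-V/def2-TZVP//B3LYP-D3(BJ)/def2-SVP in the gas phase, came out 12.3 kcal/mol too small.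

Where do the two steps end? The calculation finds that the reaction energy in electronic energy between the minima at the two ends of the path at ωB97M-V/def2-TZVP//B3LYP-D3(BJ)/def2-SVP in the gas phase for the methyl member, 36.5 kcal/mol, is higher than that for the hydroxy member, 30.3 kcal/mol.

Next the transition states, and here the meaning of the quantities must be settled: the charges are IAO charges and the bond orders are of Wiberg's kind, in the IAO basis, at B3LYP-D3(BJ)/def2-SVP. Where on the path do they lie? By the calculation, the transition state is central in both members. Which quantities leave the two members alike? The calculation finds that the two members are about the same in the share of its change in bond order that C8-C9 has made, the charge on C8 and the charge on C9, all at the transition state.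

The group stands on C1. What charge does that atom carry? According to the calculation, the charge on C1 at the transition state of the hydroxy member, 0.27 e, is more positive than that at the transition state of the methyl member, 0.11 e. Its partner in the new bond is O6, and there the charge on O6 at the transition state of the methyl member, -0.56 e, is more positive than that at the transition state of the hydroxy member, -0.60 e.

Which of the two new bonds has come further in each member? For the one, at the transition state of the hydroxy member, C1-O6 is less advanced than C8-C9; for the other, C8-C9 is further along than C1-O6 at the transition state of the methyl member. How far has the bond at the varied carbon come in each? The calculation gives that the share of its change in bond order that C1-O6 has made at the transition state of the hydroxy member, 24%, is smaller than that at the transition state of the methyl member, 37%.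

Does the share that C1-O6 has made go along with the barrier in this pair? In this pair the lower barrier in electronic energy above the minimum at the reactant end of the path at ωB97M-V/def2-TZVP//B3LYP-D3(BJ)/def2-SVP in the gas phase goes with the smaller share of its change in bond order that C1-O6 has made at the transition state.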